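What do the two molecules of `CC(=O)[N-:6]/[N+:2](C)=[N:3]/C.C/[CH:1]=[CH:7]/[N+](=O)[O-]>>CC(=O)[N:6]1[N:2](C)[N:3](C)[C@@H:7]([N+](=O)[O-])[C@@H:1]1C` become, and which bonds are new on the product side?

On the left, `CC(=O)[N-:6]/[N+:2](C)=[N:3]/C` carries an acetyl group on N6, a methyl group on N2 and a methyl group on N3, and `C/[CH:1]=[CH:7]/[N+](=O)[O-]` carries a methyl group on C1 and a nitro group on C7, with one hydrogen on each of these two carbons. As drawn, from left to right, this step is a 1,3-dipolar cycloaddition of an azimine to an alkene.

In the azimine, N6 bears the formal negative charge and N2 the formal positive charge, and N3 is joined to N2 by a double bond. C1 and C7 share the double bond of the alkene, with the methyl and nitro groups trans across it.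

On the right stands one molecule, `CC(=O)[N:6]1[N:2](C)[N:3](C)[C@@H:7]([N+](=O)[O-])[C@@H:1]1C`, with a five-membered ring of three nitrogens and two carbons. Two bonds form, N3-C7 and N6-C1. N3-N2 drops to a single bond, and C7-C1 drops to a single bond. No pair of atoms loses its bond outright. N6 and N2 carry no formal charge in the product. C1 and C7 are stereocentres as drawn, each keeping its hydrogen beside its new bond to nitrogen.

The geometries come from B3LYP-D3(BJ)/def2-SVP and stay the same at both levels; all energies are electronic energies in the gas phase; reaction energies are differences between the separate, relaxed molecules of the two sides. The reaction energy of this step is -47.9 kcal/mol at B3LYP-D3(BJ)/def2-SVP, -49.0 kcal/mol at ωB97M-V/def2-TZVP, a shift of -1.1 kcal/mol. In this class, with 232 steps counted, shifts run from -2.9 kcal/mol to -0.2 kcal/mol in eight cases of ten, with a median of -1.5 kcal/mol; this step, one of those counted, lies inside that span. Given a further step of the class, take 1.5 kcal/mol off its reaction energy at B3LYP-D3(BJ)/def2-SVP to estimate the one at ωB97M-V/def2-TZVP, give or take 1.4 kcal/mol, that span's farthest reach from its median; the margin is on the shift between the two levels alone, not on how accurate either level is. Applied to this step, the rule turns -47.9 kcal/mol into -49.4 kcal/mol (less 1.5 kcal/mol); at ωB97M-V/def2-TZVP the calculation gives -49.0 kcal/mol; 0.4 kcal/mol apart, inside the margin.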